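The reaction is `N#Cc1cccc([C:6]([C:5]2=[C:2]([CH3:3])CCC2)=[O:8])c1>>N#Cc1cccc(/[C:6](=[C:5]2\CCC[C:2]2=[CH2:3])[OH:8])c1`. In the reactant, the carbonyl carbon C6 carries the oxygen O8 and two carbon groups: a benzene ring with a cyano group meta to C6, and the alkene carbon C5 of a five-membered carbocycle. C5 is double-bonded to C2, the other alkene carbon of that ring, and the remaining three ring atoms are methylene carbons. C2 bears the methyl carbon C3, and one of the three hydrogens on C3 is named H3. O8 carries no hydrogen in the reactant, and the chain O8, C6, C5, C2, C3 links the atom that receives H3 to the atom that holds it. The step drawn here, read from left to right, is a [1,5] sigmatropic shift of hydrogen from a methyl group, cis to the carbonyl group, to the oxygen of an enone or enal, giving a dienol. H3-C3 breaks and H3-O8 forms. Along the chain, C3-C2 rises to a double bond, C2-C5 drops to a single bond, C5-C6 rises to a double bond, and C6-O8 drops to a single bond. New in the product, `[CH2:3]=[C:2]1CCC/[C:5]1=[C:6](/[OH:8])c1cccc(C#N)c1`, are the hydroxyl group on C6 and the exocyclic methylene group at C2. C5 now carries an exocyclic double bond to C6, and the product is drawn with the hydroxyl group on the same side of that double bond as C2. Geometries from B3LYP-D3(BJ)/def2-SVP; on them electronic energies in the gas phase, barriers from the reactant at its lowest located minimum. 31.8 kcal/mol at M06-2X/def2-TZVP, 32.6 kcal/mol at ωB97M-V/def2-TZVP: this step's barrier moves by +0.8 kcal/mol between the two. Computed alike, 225 steps of its class show a median move of +0.5 kcal/mol; eight of ten are found in the span from +0.2 kcal/mol to +0.8 kcal/mol: this step lies at the upper edge of that span. Take what M06-2X/def2-TZVP gives for the barrier of a next step computed alike, add the class's median, and the result estimates the ωB97M-V/def2-TZVP barrier within an allowance of 0.3 kcal/mol: eight of ten or more of the steps counted came within the allowance. This step's own barriers, 31.8 kcal/mol at M06-2X/def2-TZVP and 32.6 kcal/mol at ωB97M-V/def2-TZVP, differ by 0.8 kcal/mol; the sum comes to 32.3 kcal/mol with the median, 0.3 kcal/mol away: within the allowance. This step is itself among the 225 steps counted.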